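The bonds to make and break, by atom label, come straight off `C[C:8]#[N+:6][S-:5].COC[C:9](c1ncco1)=[O:4]>>COC[C@:9]1(c2ncco2)[S:5][N:6]=[C:8](C)[O:4]1`. The step drawn here, read from left to right, is a 1,3-dipolar cycloaddition of a nitrile sulfide to a carbonyl group. Left side, two molecules. One is the nitrile sulfide, a short chain of S5, N6 and C8, with a formal minus on S5, a formal plus on N6 and a methyl group on C8. The other is a ketone whose carbonyl joins C9 and O4. C9 carries a methoxymethyl group and an oxazole ring, attached through the ring carbon that lies between the ring oxygen and the ring nitrogen. Right side, one molecule with no formal charges, built on a five-membered ring that runs O4, C9, S5, N6, C8 and back to O4. The new bonds are C8-O4 and S5-C9, and each one joins an atom of the nitrile sulfide to an atom of the ketone. Nothing is drawn as broken outright. O4-C9 drops to a single bond. C8-N6, drawn triple on the left, is drawn double on the right. Note for later: C9 ends up as a stereocentre, drawn with one configuration, and its four bonds go to O4, S5 and the two carbon groups it brought along.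

The geometries, the harmonic frequencies and the energies all come from one level, B3LYP-D3(BJ)/def2-SVP in the gas phase; the class is one in which two molecules become one; both reaction energies are taken between the separate, relaxed molecules of the two sides, the reactant side's energy being taken off the product side's; each species counts as an ideal gas at 1 atm, 298.15 K. For this step the calculation gives a reaction energy of -31.8 kcal/mol in electronic energy and of -15.6 kcal/mol in free energy: its correction is +16.2 kcal/mol. The entropy term alone comes to +14.0 kcal/mol: the product is one molecule where two moved and turned freely, and that motion is now vibration; the remaining +2.2 kcal/mol of the correction comes from zero-point energy and thermal enthalpy. For the 22,021 computed steps of whatever class in which two molecules become one, the largest with 28 non-hydrogen atoms, +18.1 kcal/mol is the median correction, and from +16.1 kcal/mol to +19.7 kcal/mol lie four in five; where no class is known, add 18.1 kcal/mol to the electronic reaction energy and keep a margin of 2.0 kcal/mol. That count is mostly of cycloadditions, though, and a whole class of any kind can lie outside its margin, often at about 15 kcal/mol. Set apart as this class, 63 counted steps show a median correction of +17.1 kcal/mol, with +15.7 kcal/mol to +18.1 kcal/mol for four in five; this step's own correction lies inside that range. For a further step of the class: add 17.1 kcal/mol to its electronic reaction energy to obtain the one in free energy; margin 1.4 kcal/mol, that range's farthest reach from its median; a margin here is on the correction alone, not on the reaction energy's own accuracy. For this step the coarser estimate is -13.7 kcal/mol, the computed value -15.6 kcal/mol: 1.9 kcal/mol away, inside the coarser rule's margin of 2.0 kcal/mol. Worked with the class's median, -31.8 kcal/mol plus 17.1 kcal/mol comes to -14.7 kcal/mol, 0.9 kcal/mol from the computed -15.6 kcal/mol, inside the class's margin of 1.4 kcal/mol; of the two the class's rule lands nearer. This step's electronic reaction energy is better taken from ωB97M-V/def2-TZVP, which on the same geometries gives -39.1 kcal/mol.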